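Start with what the drawing gives you: `C=C[N:5]=[N+:2]=[N-:4].C[C:9](C(=O)C(F)(F)F)=[CH2:3]>>C=C[N:5]1[N:2]=[N:4][CH2:3][C@:9]1(C)C(=O)C(F)(F)F`. On the left, N5 carries a vinyl group. C9 carries a methyl group and a trifluoroacetyl group, and its partner C3 is a bare methylene end. Two bonds must form, N5-C9 and N4-C3, and the five-membered ring they close holds N5, N2, N4, C3 and C9. N5-N2 and C9-C3 each drop to a single bond. The step drawn here, read from left to right, is a 1,3-dipolar cycloaddition of an azide to an alkene.

Before any number, what would you forecast from these structures? The forecaster reasoned that the trifluoroacetyl group would leave the alkene strongly electron-poor. The vinyl group on N5 was thought to work slightly against the step. The forecaster reasoned that the methyl and acyl groups would make the approach of N5 to C9 costly. The forecaster expected the reaction to release energy, though less of it because both partners would give up conjugation and C9 would become quaternary.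

So how high is the barrier? To fix our terms, unless something else is named, barriers are counted from the separated molecules and given in electronic energy, in the gas phase, at ωB97M-V/def2-TZVP//B3LYP-D3(BJ)/def2-SVP. The calculation gives an 18.0 kcal/mol barrier in electronic energy above the separated molecules at ωB97M-V/def2-TZVP//B3LYP-D3(BJ)/def2-SVP in the gas phase. The blind forecast of 22.0 kcal/mol for the barrier in electronic energy above the separated molecules at ωB97M-V/def2-TZVP//B3LYP-D3(BJ)/def2-SVP in the gas phase proved 4.0 kcal/mol too high.

Now you can change the kind of energy. With vibration at its zero point, you have an 18.9 kcal/mol barrier in electronic energy with zero-point energy above the separated molecules at ωB97M-V/def2-TZVP//B3LYP-D3(BJ)/def2-SVP in the gas phase. The next kind brings an 18.4 kcal/mol barrier in enthalpy above the separated molecules at ωB97M-V/def2-TZVP//B3LYP-D3(BJ)/def2-SVP in the gas phase. Then comes free energy, with a 32.0 kcal/mol barrier in free energy (harmonic, 1 atm) above the separated molecules at ωB97M-V/def2-TZVP//B3LYP-D3(BJ)/def2-SVP in the gas phase. Treat the low modes after Grimme and you get a 32.6 kcal/mol barrier in free energy (low modes after Grimme, 1 atm) above the separated molecules at ωB97M-V/def2-TZVP//B3LYP-D3(BJ)/def2-SVP in the gas phase.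

What is a standard state? It is the reference pressure or concentration at which every species is taken when its free energy is quoted, and for dissolved species it is a concentration. With a concentration as the reference, you find a 30.7 kcal/mol barrier in free energy (low modes after Grimme, 1 M) above the separated molecules at ωB97M-V/def2-TZVP//B3LYP-D3(BJ)/def2-SVP in the gas phase.

Where does the count start? So far you have counted from the two molecules apart. The minimum at the reactant end of the path is a second starting point, and from there you read a 23.4 kcal/mol barrier in electronic energy above the complex of the two partners at ωB97M-V/def2-TZVP//B3LYP-D3(BJ)/def2-SVP in the gas phase. The same complex also yields a 25.2 kcal/mol barrier in free energy (low modes after Grimme, 1 M) above the complex of the two partners at ωB97M-V/def2-TZVP//B3LYP-D3(BJ)/def2-SVP in the gas phase.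

And where does the step lead? The path ends with a reaction energy of -19.7 kcal/mol in electronic energy between the minima at the two ends of the path at ωB97M-V/def2-TZVP//B3LYP-D3(BJ)/def2-SVP in the gas phase. The separate molecules show a reaction energy of -27.7 kcal/mol in electronic energy between the separate, relaxed molecules of the two sides at ωB97M-V/def2-TZVP//B3LYP-D3(BJ)/def2-SVP in the gas phase. The blind forecast of -25.0 kcal/mol for the reaction energy in electronic energy between the separate, relaxed molecules of the two sides at ωB97M-V/def2-TZVP//B3LYP-D3(BJ)/def2-SVP in the gas phase proved 2.7 kcal/mol too high.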